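`CCC(=O)c1ccc(-[n:9]2[n:6][n:5][c:4](C)[n:3]2)cc1`

The bonds to be broken are C4-N5 and N9-N6, both labelled in `CCC(=O)c1ccc(-[n:9]2[n:6][n:5][c:4](C)[n:3]2)cc1>>CCC(=O)c1ccc([N-:9][N+:3]#[C:4]C)cc1.[N:6]#[N:5]`. As drawn, from left to right, this step is a loss of dinitrogen from a 2,5-disubstituted tetrazole to a nitrile imine. The left side holds one molecule and no second reagent, and the atoms on the left are the atoms on the right. That molecule is a benzene ring carrying two groups on opposite ring carbons. One is a propanoyl group, which makes the compound an ethyl ketone; it bears no labels and is drawn the same on both sides. The other is the tetrazole, joined to the benzene ring through N9. The tetrazole ring has five atoms, four nitrogens and one carbon. Going round it from N9, the atoms are N6, N5, C4 and N3. N9 sits between two ring nitrogens, N6 and N3, and bears the aryl group. C4 sits between N5 and N3 and bears a methyl group. These are the two substituents that the ring carries; N6, N5 and N3 bear none.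

Two bonds break, C4-N5 and N9-N6, and both lie in the ring. With both gone the ring is open, and N6 and N5 leave as a pair. No bond forms between atoms that were apart: the other two changes fall on neighbours already bonded, C4-N3 and N6-N5. The pair N6 and N5 is now dinitrogen, drawn with a triple bond. The organic product is an open chain with a triple bond between N3 and C4. N3 bears a formal positive charge, N9 bears a formal negative charge and keeps the aryl group, and C4 keeps the methyl group.

Both barriers count from the minimum at the reactant end of the path, at B3LYP-D3(BJ)/def2-SVP, with geometries and harmonic frequencies of that level, as an ideal gas at 298.15 K and 1 atm; in this class one molecule passes through the saddle point. From electronic to Gibbs free energy a barrier adds three changes: zero-point energy, thermal enthalpy, and entropy times minus the temperature. A correction of -4.2 kcal/mol leads from 37.7 kcal/mol in electronic energy to 33.5 kcal/mol in free energy. One molecule keeps its translation and nearly all its rotation: the entropy term alone comes to -1.3 kcal/mol. 56 reactions counted for the class: a median correction of -4.3 kcal/mol, four in five between -4.9 kcal/mol and -3.9 kcal/mol; here it lies inside that range. A margin of 0.6 kcal/mol around the electronic barrier less 4.3 kcal/mol took in at least four in five of these reactions: keep it for a further reaction. For this reaction the median correction gives 33.4 kcal/mol, the computed barrier 33.5 kcal/mol: a gap of 0.1 kcal/mol, inside the margin.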